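Two bonds have to break in `COc1ccccc1[C:7]1=[C:4](Cl)[C@@H:9]2CC[C@H:3]1[C:5]2=[O:2]>>COc1ccccc1[C:7]1=[CH:3]CC[CH:9]=[C:4]1Cl.[C-:5]#[O+:2]`: C9-C5 and C3-C5. Both join the bridging carbon C5 to a bridgehead, C9 on one side and C3 on the other. No bond has to be made between atoms that are unbonded in the reactant: what is made here is bond order. C9-C4 rises to a double bond and C7-C3 rises to a double bond, while C4-C7 drops to a single bond. C5-O2 is drawn double in the reactant and triple in the product.

What does the reactant look like? The reactant `COc1ccccc1[C:7]1=[C:4](Cl)[C@@H:9]2CC[C@H:3]1[C:5]2=[O:2]` is a bridged bicycle. A six-membered ring runs through C7, C4, C9, two methylene carbons and C3, and the carbonyl carbon C5 spans this ring as a one-atom bridge between C9 and C3. C4 bears the chlorine, C7 bears the ortho-methoxyphenyl group, and C9 and C3 each bear one hydrogen.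

What remains when the bridge has gone? Cutting C9-C5 and C3-C5 takes C5 and O2 out of the molecule as carbon monoxide, `[C-]#[O+]`. The six-membered ring stays, as the diene `COc1ccccc1[C:7]1=[CH:3]CC[CH:9]=[C:4]1Cl`. In it C3 is double-bonded to C7 and C9 to C4, with C4-C7 as the single bond between the two double bonds. The chlorine stays on C4, the aryl group stays on C7, and the two methylene carbons still link C3 and C9.

How high is the saddle point between the bridged ketone and these two products?

Energies are electronic, at B3LYP-D3(BJ)/def2-SVP; the barrier is counted from the minimum at the reactant end of the path; each number in a solvent rests on single points at the gas-phase geometries and is set against the gas phase; 0.5 kcal/mol or less counts as about the same. For the departure of C5 and O2 from the bridged ring, the calculation finds a barrier of 36.1 kcal/mol in the gas phase.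

With the conductor-like model, acetonitrile raises the barrier by 1.6 kcal/mol; toluene raises it by 0.9 kcal/mol. With SMD, acetonitrile raises the barrier by 2.8 kcal/mol; toluene raises it by 2.2 kcal/mol. The two continuum models part most for toluene: SMD gives a barrier 1.3 kcal/mol higher than the conductor-like model.

The charges are IAO charges. The labelled atoms are, as drawn, the bridgeheads C3 and C9, the ring alkene carbons C4 and C7, and C5 and O2 of the carbonyl group; at them C9-C5 and C3-C5 break, C9-C4 and C7-C3 rise to double bonds, C4-C7 drops to a single bond, and C5-O2 is drawn triple in the product. Signs aside, the labelled atoms bear 0.43 e less charge at the transition state than at the reactant end of the path. In every 100 steps computed alike whose labelled atoms bear over 0.10 e less charge, signs aside, at the transition state, acetonitrile in the conductor-like model lowers the barrier in 31, raises it in 33 and leaves it about the same in 36: this step belongs to the 33 with the higher barrier; in SMD acetonitrile raises this step's barrier.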